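`FC(F)(F)[C:4]([CH:3]=[CH2:2])=[CH2:6].O=C1OC(=O)[CH:9]=[CH:7]1`

Let me trace the ring of reacting atoms: C2, C3, C4, C6, C9, C7, and back to C2. Six atoms at the saddle point, and its shape is endo.

I start from the two molecules. The diene is `FC(F)(F)[C:4]([CH:3]=[CH2:2])=[CH2:6]`. C4 bears the trifluoromethyl group. C2 and C6 are its two methylene ends. The partner is `O=C1OC(=O)[CH:9]=[CH:7]1`, a five-membered anhydride ring holding the C7-C9 double bond.

Now I read the product, `O=C1OC(=O)[C@H:9]2[CH2:6][C:4](C(F)(F)F)=[CH:3][CH2:2][C@@H:7]12`. C2-C7 forms. C6-C9 forms. That makes two new bonds. C2-C3 drops to a single bond. C4-C6 drops to a single bond. C7-C9 drops to a single bond. C3-C4 rises to a double bond. The trifluoromethyl group stays on C4, now at the new double bond. The bookkeeping is done. I move on.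

The saddle point and the minima on both sides were optimised at B3LYP-D3(BJ)/def2-SVP in the gas phase. The two other levels are single points on those geometries.

What is open? How high is the barrier at the level of the geometries? What does each of the other two levels give for it? How much energy does the ring closure release at each level? By how much does each barrier differ from that of the geometries' own level?

I need a convention before any energy: what follows is electronic energy at B3LYP-D3(BJ)/def2-SVP in the gas phase wherever nothing else is named, with each barrier counted from the separated molecules.

Barriers come now. For these geometries, the barrier in electronic energy above the separated molecules in the gas phase, always with the saddle point and the minima on both sides as optimised at B3LYP-D3(BJ)/def2-SVP, comes to 6.4 kcal/mol at B3LYP-D3(BJ)/def2-SVP, 9.3 kcal/mol at M06-2X/6-31G(d) and 13.4 kcal/mol at M06-2X/def2-TZVP.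

Next the reaction energies, in the same order of levels. The geometries' own level yields a -49.6 kcal/mol reaction energy in electronic energy between the separate, relaxed molecules of the two sides at B3LYP-D3(BJ)/def2-SVP in the gas phase. The second level in my order has a -53.3 kcal/mol reaction energy in electronic energy between the separate, relaxed molecules of the two sides at M06-2X/6-31G(d)//B3LYP-D3(BJ)/def2-SVP in the gas phase. With the third I find a -46.8 kcal/mol reaction energy in electronic energy between the separate, relaxed molecules of the two sides at M06-2X/def2-TZVP//B3LYP-D3(BJ)/def2-SVP in the gas phase.

The shifts remain, each against the geometries' own level. For the second level, in electronic energy in the gas phase, the change from B3LYP-D3(BJ)/def2-SVP to M06-2X/6-31G(d)//B3LYP-D3(BJ)/def2-SVP raises the barrier, counted from the separated molecules, by 2.9 kcal/mol. For the third, in electronic energy in the gas phase, the change from B3LYP-D3(BJ)/def2-SVP to M06-2X/def2-TZVP//B3LYP-D3(BJ)/def2-SVP raises the barrier, counted from the separated molecules, by 7.0 kcal/mol.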